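`O=[c:5]1[o:2][c:6](-c2ccccc2Cl)[n:1][s:9]1`

Notes on this one, for later. Start with what hangs on each ring atom. C5 carries the exocyclic carbonyl oxygen and is bonded to O2 and S9. C6 carries a phenyl ring with a chlorine on the carbon next to the attachment point, and it is bonded to O2 and N1. N1 is the link between C6 and S9. The reactant `O=[c:5]1[o:2][c:6](-c2ccccc2Cl)[n:1][s:9]1` is a five-membered ring. O2 bridges the carbonyl carbon and the aryl-bearing carbon, and S9 is bonded to the carbonyl carbon on the other side.

Two bonds break: C6-O2 and S9-C5. What leaves is `O=[C:5]=[O:2]`, carbon dioxide, built from C5, O2 and the carbonyl oxygen. What stays is `[S-:9][N+:1]#[C:6]c1ccccc1Cl`, drawn with a triple bond between C6 and N1, a positive charge on N1 and a negative charge on S9, with the aryl ring still on C6.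

From the structures alone, what should happen? The forecaster reasoned that carbon dioxide would be a very stable molecule to release. It reasoned that the triple bond would add to that driving force. Against that, stretching two bonds at once should cost energy, and the forecaster judged the barrier from that balance. The sulfur link to the carbonyl carbon should be the weaker of the two breaking bonds, since such a link would overlap poorly. The forecaster expected the stronger C6-O2 to lag behind S9-C5. The whole change should run as one event, with no plateau and no hidden intermediate. The saddle should sit near the middle of the coordinate.

Now the path, walked from the ring end. What follows is electronic energy at B3LYP-D3(BJ)/def2-SVP in the gas phase wherever nothing else is named, with each barrier counted from the minimum at the reactant end of the path. The bond orders are of Wiberg's kind, in the IAO basis. Begin with the two ring bonds that have to go: at 3% of the stretch of the path in which the bonds change the electronic energy at B3LYP-D3(BJ)/def2-SVP in the gas phase is 6.9 kcal/mol above the minimum at the reactant end of the path, with C6-O2 at 1.49 Å (bond order 0.92), S9-C5 at 1.85 Å (0.96).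

Where along the stretch does the saddle sit? The transition state lies at 46% of the stretch of the path in which the bonds change. The climb to that saddle comes out as a 31.0 kcal/mol barrier in electronic energy above the minimum at the reactant end of the path at B3LYP-D3(BJ)/def2-SVP in the gas phase. Right beside it stands a 38.3 kcal/mol barrier in electronic energy above the minimum at the reactant end of the path at ωB97M-V/def2-TZVP//B3LYP-D3(BJ)/def2-SVP in the gas phase. On the height of the climb, the blind forecast of 34.0 kcal/mol for the barrier in electronic energy above the minimum at the reactant end of the path at B3LYP-D3(BJ)/def2-SVP in the gas phase lies 3.0 kcal/mol over the calculated value. The blind forecast that the transition state would be central does not hold: judged by how far the bond changes have come, the transition state is late.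

Which of the two ring bonds moves sooner? Look at the pair at the saddle: C6-O2 is further along than S9-C5 at the transition state. Then take each bond on its own along the stretch: C6-O2 is half changed at 31% of the stretch of the path in which the bonds change, and S9-C5 is half changed at 48% of that stretch. For the sequence, the blind forecast that S9-C5 would change before C6-O2 along the path does not hold: along the path C6-O2 changes before S9-C5.

Past the saddle, the thing to look at is what remains of each ring bond on the way to the two fragments: at 76% of the stretch of the path in which the bonds change the electronic energy at B3LYP-D3(BJ)/def2-SVP in the gas phase is 23.3 kcal/mol above the minimum at the reactant end of the path, with C6-O2 at 2.34 Å (bond order 0.06), S9-C5 at 2.46 Å (0.24).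

And the path as a whole, from ring to fragments? The blind forecast that the path would run in one stage holds: along the path the bonds change in one stage.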